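Which bonds have to be made and which broken in `CO[B:1](OC)[CH2:4]/[CH:9]=[CH:7]/Cl.C[CH:6]=[O:8]>>CO[B:1](OC)[O:8][C@@H:6](C)[C@H:7](Cl)[CH:9]=[CH2:4]`? C7-C6 and B1-O8 have to form, and C4-B1 has to break. The step drawn here, read from left to right, is an allylboration of an aldehyde.

What does each molecule bring to these bonds? The boron compound `CO[B:1]([CH2:4]/[CH:9]=[CH:7]/Cl)OC` has two methoxy groups on B1, and its third bond runs to the methylene carbon C4. C4 is joined to C9, C9 is double-bonded to C7, and C7 bears a chlorine atom, drawn trans to C4 across that double bond. The aldehyde `C[CH:6]=[O:8]` is acetaldehyde: its carbon C6 bears a methyl group and a hydrogen atom and is double-bonded to O8.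

What happens to the double bonds? C7-C9 drops to a single bond, C9-C4 rises to a double bond, and O8-C6 drops to a single bond. At the saddle point the reacting atoms form a ring of six atoms, a boat.

What is new in the product `[CH2:4]=[CH:9][C@@H:7](Cl)[C@H:6](C)[O:8][B:1](OC)OC`? B1 now bears three oxygen atoms, C7 bears the chlorine atom and the new bond to C6, and C4 is a methylene end of the new double bond.

Geometries from B3LYP-D3(BJ)/def2-SVP; on them electronic energies in the gas phase, barriers from the separated molecules. This step's barrier reads 12.4 kcal/mol at M06-2X/def2-TZVP and 14.6 kcal/mol at ωB97M-V/def2-TZVP, a move by +2.2 kcal/mol. That move has a median of +2.1 kcal/mol in its class (56 steps computed alike) and runs from +1.6 kcal/mol to +2.6 kcal/mol in eight of ten: this step lies inside that span. Take the barrier at M06-2X/def2-TZVP of a next step computed alike and add the median of its class; the barrier at ωB97M-V/def2-TZVP should lie within 0.5 kcal/mol of that: the sum lay that near in eight of ten or more of the steps counted. Taken as it is, this step's barrier at M06-2X/def2-TZVP misses the one at ωB97M-V/def2-TZVP by 2.2 kcal/mol; once the median is added the distance is 0.1 kcal/mol (the sum: 14.5 kcal/mol): within the allowance. This step is one of the 56 steps counted.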